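Start at the reactant end of the path, where every bond stands as drawn, and take nothing on trust. The step, with labels on the reacting atoms, is written `Brc1ccc(C2([S@H+:5][SiH2-:6])CC2)cc1>>Brc1ccc(C2([S:5][SiH3:6])CC2)cc1`. On the left, S5 has three neighbours: a carbon of the ring, Si6 and H5. S5 carries a formal plus charge. Si6 carries a formal minus charge, and its neighbours are S5, and two hydrogens of its own. The carbon bonded to S5 also bears the bromophenyl group. The carbon ring has three members. On the right, the former H5 stands on Si6, which now has three hydrogens. S5 has two neighbours there, the ring carbon and Si6, and both formal charges are gone. S5 and Si6 are joined on both sides of the arrow.

As drawn, from left to right, this step is a shift of a hydrogen from sulfur to silicon in the Lewis adduct of a silylene with a single thiol molecule, the second half of the insertion into the S-H bond, computed in the gas phase.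

Set the two drawings against each other and one hydrogen changes partner: Si6-H5 forms and S5-H5 breaks. Every other atom keeps its neighbours as drawn. Along the path the bonds change in one stage.

Before any number is believed, its terms have to be plain: the setting, unless another is named: electronic energy, B3LYP-D3(BJ)/def2-SVP, the gas phase, with a barrier measured from the minimum at the reactant end of the path. For the bonds, the charges are IAO charges and the bond orders are of Wiberg's kind, in the IAO basis.

H5 is the atom to watch. How far does H5 stand from Si6, and how firmly does S5 hold it, at a point on the climb? At 24% of the stretch of the path in which the bonds change, the electronic energy at B3LYP-D3(BJ)/def2-SVP in the gas phase is 11.4 kcal/mol above the minimum at the reactant end of the path, with Si6-H5 at 2.03 Å (bond order 0.16), S5-H5 at 1.40 Å (0.80).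

A sceptic wants the saddle point located, and the claim tested at that spot. Where does the transition state lie? The transition state comes at 59% of the stretch of the path in which the bonds change. How much of their change do Si6-H5 and S5-H5 show at that spot? At the transition state the two forming and breaking bonds stand, on average, at 56% of their change in bond order; under 40% counts as early and over 60% as late, so it is central; the per cent of the stretch measures something else, the place on the way.

What does the crossing cost? The climb comes out as a barrier that comes to 13.1 kcal/mol in electronic energy above the minimum at the reactant end of the path at B3LYP-D3(BJ)/def2-SVP in the gas phase. Beside it, a second level gives a barrier that comes to 17.3 kcal/mol in electronic energy above the minimum at the reactant end of the path at ωB97M-V/def2-TZVP//B3LYP-D3(BJ)/def2-SVP in the gas phase.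

Now go to the far edge of the stretch and look at H5 again. How firmly does Si6 hold H5 there, and what remains of S5-H5? At 98% of the stretch of the path in which the bonds change, the electronic energy at B3LYP-D3(BJ)/def2-SVP in the gas phase is 5.5 kcal/mol above the minimum at the reactant end of the path, with Si6-H5 at 1.50 Å (bond order 0.88), S5-H5 at 2.05 Å (0.10). Even so, at 98% of that stretch the path is not yet at its end: the energy there lies 51.9 kcal/mol above the minimum at the product end of the path. The calculation gives a -46.4 kcal/mol reaction energy in electronic energy between the minima at the two ends of the path at B3LYP-D3(BJ)/def2-SVP in the gas phase.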